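What can I read off this step, with two molecules on the left and one on the right?

Start with the groups that sit on and next to the reacting atoms, here in the reaction as drawn: `CO[C:6]([CH:3]=[CH2:1])=[CH2:5].O=C[C:8](Br)=[CH2:4]>>CO[C:6]1=[CH:3][CH2:1][CH2:4][C@@:8](Br)(C=O)[CH2:5]1`. As drawn, from left to right, this step is a Diels-Alder reaction.

Two molecules stand on the left. The diene is a chain of four carbons, C5, C6, C3, C1, with a methylene group at each end and a methoxy group on C6, the inner carbon next to C5. The other partner has a methylene end at C4, and next to it C8 carries a bromine atom and a formyl group. One molecule stands on the right, with a ring of six carbon atoms.

Two bonds are new on that side. C1-C4 forms between a methylene end of the diene and the methylene end of the other partner. C5-C8 forms between the diene's remaining end and the substituted carbon, which the drawing gives one configuration. No pair of atoms is parted, and what is gone is double-bond character. C6-C5 drops to a single bond, and so do C1-C3 and C4-C8. C3-C6 rises to a double bond, inside the ring.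

Both reaction energies are taken between the separate, relaxed molecules of the two sides, the reactant side's energy being taken off the product side's; in this class two molecules become one; geometries, harmonic frequencies and energies are all computed at B3LYP-D3(BJ)/def2-SVP in the gas phase; free energies are for ideal gases at 298.15 K, each species at 1 atm. This step's reaction energy is -49.1 kcal/mol in electronic energy and -30.2 kcal/mol in free energy: a correction of +18.9 kcal/mol. +14.9 kcal/mol is the entropy term by itself: two freely moving molecules have become one, which trades translation and rotation for vibration; the remaining +4.0 kcal/mol of the correction comes from zero-point energy and thermal enthalpy. Taking every class together, over 22,021 computed steps in which two molecules become one, none larger than 28 non-hydrogen atoms, the corrections centre on a median of +18.1 kcal/mol, with four in five between +16.1 kcal/mol and +19.7 kcal/mol; so a step of no known class is estimated by its electronic reaction energy plus 18.1 kcal/mol, with 2.0 kcal/mol as the margin. The margin is too narrow for some kinds of joining, though, whose correction is only about 15 kcal/mol. In this class by itself 4,078 steps are counted: a median correction of +18.9 kcal/mol, with four in five from +17.3 kcal/mol to +19.7 kcal/mol; this step's own correction lies inside that range. The reaction energy in free energy of a further step of this class is estimated by its electronic reaction energy plus 18.9 kcal/mol, the margin being 1.6 kcal/mol, that range's farthest reach from its median; the margins told here describe the correction's spread, not the reaction energy's accuracy. Here the rule by the count of molecules yields -31.0 kcal/mol and the calculation -30.2 kcal/mol: a gap of 0.8 kcal/mol, inside that rule's margin of 2.0 kcal/mol. The class's rule on this step: -49.1 kcal/mol plus 18.9 kcal/mol gives -30.2 kcal/mol, which is the computed value to the tenth; the nearer estimate is the class's.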